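`Fc1ccc([C@H:2]2[CH:5]=[CH:6][S:8]2)cc1`

C2 bears a para-fluorophenyl group and one hydrogen, and it is a stereocentre as drawn. Its other two neighbours are S8 and C5. C5 and C6 each bear one hydrogen and share a double bond. S8 carries no substituent and links C6 back to C2. The fluorine sits on the benzene ring, para to C2, and has no bond to any reacting atom. The ring of the reactant is four-membered, with three carbons and one sulfur. The reaction as drawn is `Fc1ccc([C@H:2]2[CH:5]=[CH:6][S:8]2)cc1>>Fc1ccc(/[CH:2]=[CH:5]/[CH:6]=[S:8])cc1`. The step drawn here, read from left to right, is a four-electron ring opening of a 2H-thiete.

On the right-hand side the four-membered ring is gone. S8-C2 breaks, and the drawing marks no new bond between atoms that were apart. C5-C2 rises to a double bond, S8-C6 rises to a double bond, and C6-C5 drops to a single bond. The product is an open chain: the aryl group stands on C2, then come C5 and C6, and S8 ends the chain as the sulfur of a terminal carbon-sulfur double bond. The new double bond between C2 and C5 is drawn trans, with the aryl group and C6 on opposite sides. C2 is a stereocentre no longer. Each of the three carbons keeps its hydrogen, so no hydrogen moves.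

Throughout, the level is B3LYP-D3(BJ)/def2-SVP in the gas phase, the energies are given in electronic energy and a barrier is counted from the minimum at the reactant end of the path, unless something else is named. In what follows, bond orders are Wiberg bond orders in the IAO basis and charges are IAO charges. S8-C2 is the bond to watch along the path. What are the energy, the length and the bond order of S8-C2 at the centre of the stretch? The point at 50% of the stretch of the path in which the bonds change has an electronic energy at B3LYP-D3(BJ)/def2-SVP in the gas phase of 13.6 kcal/mol above the minimum at the reactant end of the path, with 2.41 Å for S8-C2 (bond order 0.62). At which place on the path does S8-C2 reach the midpoint of its change? S8-C2 reaches half of its change at 58% of the stretch of the path in which the bonds change. Where does the transition state lie? The transition state lies at 59% of that stretch. How high is the barrier at that saddle point? The calculation gives a barrier that comes to 14.0 kcal/mol in electronic energy above the minimum at the reactant end of the path at B3LYP-D3(BJ)/def2-SVP in the gas phase. Beside it stands a barrier that comes to 21.6 kcal/mol in electronic energy above the minimum at the reactant end of the path at ωB97M-V/def2-TZVP//B3LYP-D3(BJ)/def2-SVP in the gas phase. And how far has S8-C2 changed in bond order at the transition state? At the transition state the breaking bond stands at 51% of its change in bond order; under 40% counts as early and over 60% as late, so it is central; the per cent of the stretch measures something else, the place on the way. The path runs in one stage.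

The bond to look at here is S8-C2. The point at 95% of the stretch of the path in which the bonds change has an electronic energy at B3LYP-D3(BJ)/def2-SVP in the gas phase of 7.5 kcal/mol above the minimum at the reactant end of the path, with 2.76 Å for S8-C2 (bond order 0.19). At 95% of that stretch the path is not yet at its end: the energy there lies 20.6 kcal/mol above the minimum at the product end of the path. The step has a -13.1 kcal/mol reaction energy in electronic energy between the minima at the two ends of the path at B3LYP-D3(BJ)/def2-SVP in the gas phase. This step's reaction energy is better taken from ωB97M-V/def2-TZVP, which on the same geometries gives -5.1 kcal/mol.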